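`COC(=O)c1cc[nH:9]c(=[S:7])c1.[OH2:4]`

The reactant is built on a six-membered ring. Its ring nitrogen N9 carries the hydrogen H9, and the ring carbon next to N9 bears the sulfur S7, drawn with a double bond to that carbon. The methyl ester group stands on the ring carbon opposite N9. The partner is one water molecule, whose oxygen O4 carries the hydrogen H4 among its two hydrogens. The reaction as drawn is `COC(=O)c1cc[nH:9]c(=[S:7])c1.[OH2:4]>>COC(=O)c1cc[n:9]c([SH:7])c1.[OH2:4]`. Four bonds change: H9-N9 breaks, O4-H4 breaks, H9-O4 forms and S7-H4 forms. In the product N9 carries no hydrogen, S7 carries the former H4, and the water molecule has exchanged H4 for H9. The step drawn here, read from left to right, is a tautomerisation by a 1,3-proton shift over one relay molecule.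

How high is the saddle point between these two ends? From which starting point is that height counted, and what becomes of the number when the level of theory changes on the same geometries?

For the energies, what follows is electronic energy at ωB97M-V/def2-TZVP on geometries from B3LYP-D3(BJ)/ma-def2-SVP (with p functions on hydrogen) in a conductor-like polarizable continuum model of water, with each barrier counted from the separated molecules, wherever nothing else is named; the geometries were optimised in that medium too. For this step the calculation finds a barrier of 12.4 kcal/mol in electronic energy above the separated molecules at ωB97M-V/def2-TZVP//B3LYP-D3(BJ)/ma-def2-SVP (with p functions on hydrogen) in a conductor-like polarizable continuum model of water. The two partners also form a complex at the reactant end of the path, and that minimum is a starting point of its own. Counted from there, the same saddle point stands at a barrier of 18.0 kcal/mol in electronic energy above the complex of the two partners at ωB97M-V/def2-TZVP//B3LYP-D3(BJ)/ma-def2-SVP (with p functions on hydrogen) in a conductor-like polarizable continuum model of water. The geometry optimisation itself yields a barrier of 11.4 kcal/mol in electronic energy above the separated molecules at B3LYP-D3(BJ)/ma-def2-SVP (with p functions on hydrogen) in a conductor-like polarizable continuum model of water. Counted from the complex of the two partners the barrier in electronic energy at B3LYP-D3(BJ)/ma-def2-SVP (with p functions on hydrogen) in a conductor-like polarizable continuum model of water is 6.0 kcal/mol higher than counted from the separated molecules. One caution: in a basis of this size each partner borrows the other's basis functions once the two are close, which lowers the complex and the transition state by a few kcal/mol against the separated molecules (basis-set superposition).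

The next question concerns the method, with the same structures throughout and the separated molecules as the zero once again. The barrier in electronic energy above the separated molecules in a conductor-like polarizable continuum model of water, always with the saddle point and the minima on both sides as optimised at B3LYP-D3(BJ)/ma-def2-SVP (with p functions on hydrogen), comes to 11.4 kcal/mol at B3LYP-D3(BJ)/ma-def2-SVP (with p functions on hydrogen), 11.4 kcal/mol at B3LYP-D3(BJ)/def2-TZVP, 9.4 kcal/mol at PBE0-D3(BJ)/def2-TZVP, 13.8 kcal/mol at ωB97X-D/def2-TZVP and 12.4 kcal/mol at ωB97M-V/def2-TZVP.

Where does the step lead? The path ends with a 9.4 kcal/mol reaction energy in electronic energy between the minima at the two ends of the path at B3LYP-D3(BJ)/ma-def2-SVP (with p functions on hydrogen) in a conductor-like polarizable continuum model of water. The step closes with a 7.2 kcal/mol reaction energy in electronic energy between the minima at the two ends of the path at ωB97M-V/def2-TZVP//B3LYP-D3(BJ)/ma-def2-SVP (with p functions on hydrogen) in a conductor-like polarizable continuum model of water.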